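A: Here is the step: `COC(=O)C1CCC[C:1](=[O+:7][O-:5])CCC1>>COC(=O)C1CCC[C:1]2(CCC1)[O:7][O:5]2`. C1-O5 forms, and C1-O7 drops to a single bond.

B: What sits around those atoms?

A: The carbocycle has eight members as drawn, with an ester group on one ring carbon. That ring carbon lies across the ring from C1. As drawn, O7 carries a formal positive charge and O5 a formal negative charge, and the product shows neither charge. The product holds a new three-membered ring of one carbon and two oxygens, spiro to the carbocycle.

B: What do we call this step, then?

A: The step drawn here, read from left to right, is a closure of a carbonyl oxide to a dioxirane.

B: Let us go to the saddle point. How long is the forming bond there, and what does it become in the product?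

A: The optimised saddle point has C1-O5 at 2.00 Å at the transition state, against C1-O5 at 1.40 Å at the product end of the path. For what comes next, charges are IAO charges and bond orders are Wiberg bond orders in the IAO basis, at B3LYP-D3(BJ)/def2-SVP.

B: How far has each of the two bonds come, and where does that place the saddle point between the two ends?

A: The calculation shows C1-O5 with a bond order of 0.36 at the transition state, beside C1-O7 with a bond order of 1.30. C1-O5 has made 9% of its change in bond order. Along the path, the transition state is early.

B: Is this one continuous event, or does the path pause somewhere on the way to the product?

A: The path runs in one stage.

B: Which way does charge move at the two atoms that are joining?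

A: At the start we have C1 with a charge of 0.29 e at the reactant end of the path, beside O5 with a charge of -0.47 e. Next come C1 with a charge of 0.43 e at the transition state and O5 with a charge of -0.44 e.

B: Now the energies. How high is the climb, and where does the step end?

A: What follows is electronic energy at ωB97M-V/def2-TZVP on geometries from B3LYP-D3(BJ)/def2-SVP in the gas phase, with each barrier counted from the reactant at its lowest located minimum, wherever nothing else is named. The climb comes out as a barrier of 17.5 kcal/mol above the reactant at its lowest located minimum, in electronic energy at ωB97M-V/def2-TZVP//B3LYP-D3(BJ)/def2-SVP in the gas phase. The step closes with a reaction energy that comes to -23.6 kcal/mol between the reactant and the product, each at its lowest located minimum, in electronic energy at ωB97M-V/def2-TZVP//B3LYP-D3(BJ)/def2-SVP in the gas phase.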